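Start with what the forecaster could see, and what not. It could see the structures: the reactant `O=C[C@H]1[C@H]2CCN21`, an aldehyde whose formyl group hangs on a carbon of a small fused bicycle, and the two products `C1CN2C[C@@H]12` and `[C-]#[O+]`. It was told which bonds change, and at which level and in which medium the answer would be given. It saw no energy, no length and no bond order from the calculation.

Read the labelled reaction with me: `C1CN2[C@H]1[C@@H:6]2[CH:8]=[O:7]>>C1CN2[C@H]1[CH2:6]2.[O+:7]#[C-:8]`. What has to happen? The formyl hydrogen H8 sits on the carbonyl carbon C8. C8-H8 breaks. C8-C6 breaks as well. C6-H8 forms, and carbon monoxide leaves. C6 belongs to a three-membered ring with the nitrogen, and that ring shares an edge with a four-membered one; both rings are still there in the product.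

How did the forecaster reason toward a barrier? The forecaster reasoned that the step has no polar driving force and no good leaving group. It reasoned that the hydrogen would have to bridge the two carbons in a three-centre arrangement. It expected an intrinsically high barrier for this kind of shift, because two strong bonds should be largely broken before the carbon monoxide gets its reward. The forecaster thought that the exocyclic bond of a three-membered ring carbon would be somewhat stronger than an ordinary one, which should push the barrier up. It thought that the neighbouring nitrogen lone pair might give weak help at C6. The forecaster judged that these effects would roughly cancel, so it expected the barrier of an ordinary secondary alkyl aldehyde.

And the geometry? The forecaster pictured the carbon-carbon bond as extensively stretched at the saddle point. It expected the hydrogen to be roughly midway in its transfer. The carbon monoxide fragment should then be nearly complete, so the forecaster expected a late transition state.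

Now to the calculation, and you begin with the geometry. The bond that carries the formyl group is the one to ask about. The optimised structures have C8-C6 at 1.49 Å at the reactant end of the path, and the saddle point has C8-C6 at 2.12 Å at the transition state. On that stretch, the forecast of 2.05 Å for C8-C6 is 0.07 Å shorter than the calculated value and counts as a hit.

Where is the hydrogen? Look at its old bond: you find C8-H8 at 1.12 Å at the reactant end of the path and C8-H8 at 1.10 Å at the transition state. For the new bond the computed structure has C6-H8 at 1.76 Å, against C6-H8 at 1.10 Å at the product end of the path. The blind forecast of 1.35 Å for C6-H8 at the transition state is 0.41 Å shorter than the calculated value.

How high is the climb? A word on conventions is needed here: what follows is electronic energy at ωB97M-V/def2-TZVP on geometries from B3LYP-D3(BJ)/def2-SVP in the gas phase wherever nothing else is named, with each barrier counted from the minimum at the reactant end of the path. For this loss of carbon monoxide the calculation finds an 89.4 kcal/mol barrier in electronic energy above the minimum at the reactant end of the path at ωB97M-V/def2-TZVP//B3LYP-D3(BJ)/def2-SVP in the gas phase. Set beside it, the blind forecast of 78.0 kcal/mol for the barrier in electronic energy above the minimum at the reactant end of the path at ωB97M-V/def2-TZVP//B3LYP-D3(BJ)/def2-SVP in the gas phase lies 11.4 kcal/mol under the calculated value.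

How far have the bonds come at the top? One more convention: by bond order is meant the Wiberg bond order in the IAO basis, by charge the IAO charge, at B3LYP-D3(BJ)/def2-SVP. Take the bonds one by one: C8-C6 has made 41% of its change in bond order at the transition state, and C8-H8 has made 9% of its change in bond order. For the new bond, C6-H8 has made 8% of its change in bond order. Over all of them, on average the three forming and breaking bonds stand at 19% of their change in bond order. That leaves the place of the saddle point on the path: the blind forecast that the transition state would be late does not hold: this is an early transition state.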